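Which bonds are made and broken in `C[C:9]1=[CH:6][C@@H:1](Cl)[O:4]1>>C[C:9](/[CH:6]=[CH:1]\Cl)=[O:4]`, and what stands on each side of this step? As drawn, from left to right, this step is a four-electron ring opening of a 2H-oxete.

O4-C1 breaks, and the ring opens there. O4-C9 rises to a double bond and becomes the carbonyl group of the product. C6-C1 rises to a double bond, the new alkene of the product. C9-C6 drops to a single bond, which links the carbonyl carbon to that alkene. The reactant is a four-membered ring of one oxygen and three carbons, with one carbon-carbon double bond in the ring. The product is an open chain, a methyl ketone that bears a chlorinated vinyl group on its carbonyl carbon. C1 carries the chlorine and one hydrogen, and it is a stereocentre in the reactant; that stereocentre is gone in the product. C9 carries the methyl group, and C6 carries one hydrogen. The drawing of the product places the chlorine and C9 cis across C6-C1.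

Throughout this class one molecule becomes another; for both reaction energies the reactant side's energy is taken off the product side's: a difference between the reactant and the product, each at its lowest located minimum; a single level serves throughout, B3LYP-D3(BJ)/def2-SVP in the gas phase, for geometries and harmonic frequencies too. The electronic reaction energy of this step, -26.1 kcal/mol, becomes -26.3 kcal/mol with zero-point energy: the correction amounts to -0.2 kcal/mol. With the count of molecules unchanged no vibration is won from free motion or lost to it; each vibration holds zero-point energy even at absolute zero, and the correction comes from how stiff the vibrations are on either side. Taking every class together, over 14,077 computed steps in which one molecule becomes another, none larger than 26 non-hydrogen atoms, the median of the corrections is 0.0 kcal/mol and four in five fall between -0.9 kcal/mol and +1.8 kcal/mol; where no class is known, nothing is added to the electronic reaction energy; keep a margin of 1.8 kcal/mol. -0.5 kcal/mol is the median correction of 319 counted steps of this one class; four in five of them lie from -0.9 kcal/mol to -0.2 kcal/mol; the step told here stands at the upper end of that range. The reaction energy with zero-point energy of a further step of this class is estimated by its electronic reaction energy less 0.5 kcal/mol, the margin being 0.4 kcal/mol, that range's farthest reach from its median; what the margin covers is the correction's spread, not the error of a reaction energy. This step by the coarser rule: -26.1 kcal/mol unchanged, against -26.3 kcal/mol from the calculation, a gap of 0.2 kcal/mol, inside that rule's margin of 1.8 kcal/mol. With the class's median instead, -26.1 kcal/mol less 0.5 kcal/mol makes -26.6 kcal/mol, 0.3 kcal/mol away from the computed -26.3 kcal/mol, inside the class's margin of 0.4 kcal/mol; of the two the rule by the count of molecules lands nearer.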